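`O=[N+]([O-])c1cccc([C@H:1]2[CH:8]=[CH:7][CH2:5][S@@:2](=O)[O:9]2)c1`

On C1 of `O=[N+]([O-])c1cccc([C@H:1]2[CH:8]=[CH:7][CH2:5][S@@:2](=O)[O:9]2)c1` sits a 3-nitrophenyl ring; on C1 of `O=[S@@:2]1[CH2:5][CH:7]=[CH:8][C@H:1](Cc2ccccc2)[O:9]1` sits a benzyl group, with a methylene between C1 and its phenyl ring. Each molecule holds a six-membered ring of C1, C8, C7, C5, S2 and O9, and nothing else differs. The varied group therefore stands on an atom that loses a bond. The reaction as drawn for the 3-nitrophenyl member is `O=[N+]([O-])c1cccc([C@H:1]2[CH:8]=[CH:7][CH2:5][S@@:2](=O)[O:9]2)c1>>O=[N+]([O-])c1cccc(/[CH:1]=[CH:8]/[CH:7]=[CH2:5])c1.O=[S:2]=[O:9]`, and the benzyl member is drawn the same way. C5-S2 breaks and C1-O9 breaks, releasing sulfur dioxide and leaving a diene. C5-C7, C8-C1 and S2-O9 rise to double bonds, and C7-C8 drops to a single bond.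

The forecaster reasoned that C1 would turn into a planar alkene carbon with some positive character. It expected an aryl ring on C1 to conjugate with the forming double bond and to delocalize that charge. The benzyl ring would be insulated by the methylene and would offer only weak help. The nitro group in the meta position should weaken the ring's support somewhat, but the forecaster judged that the conjugation would outweigh this penalty. The forecaster concluded that the 3-nitrophenyl member would have the lower barrier, and it guessed the size of the gap.

What follows is electronic energy at ωB97M-V/def2-TZVP on geometries from B3LYP-D3(BJ)/def2-SVP in the gas phase wherever nothing else is named, with each barrier counted from the reactant at its lowest located minimum. The blind forecast that the 3-nitrophenyl member would have the lower barrier holds: the barrier in electronic energy above the reactant at its lowest located minimum at ωB97M-V/def2-TZVP//B3LYP-D3(BJ)/def2-SVP in the gas phase for the benzyl member, 22.0 kcal/mol, is higher than that for the 3-nitrophenyl member, 20.7 kcal/mol. On the size of the gap, the blind forecast of 2.0 kcal/mol for the gap by which the 3-nitrophenyl member would lie below the other, both barriers taken in electronic energy above the reactant at its lowest located minimum at ωB97M-V/def2-TZVP//B3LYP-D3(BJ)/def2-SVP in the gas phase, came out 0.7 kcal/mol too large, which counts as a hit. In the calculation, the barrier in electronic energy above the reactant at its lowest located minimum at ωB97M-V/def2-TZVP//B3LYP-D3(BJ)/def2-SVP in the gas phase of the benzyl member lies 1.3 kcal/mol above that of the 3-nitrophenyl member.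

At the transition state of each member the reacting atoms form a ring of six atoms, endo in shape. The inquiry opens at the varied carbon and its bond to oxygen. The optimised structures show C1-O9 measuring 1.96 Å at the transition state of the 3-nitrophenyl member and C1-O9 measuring 1.99 Å at the transition state of the benzyl member. Charges are IAO charges and bond orders are Wiberg bond orders in the IAO basis, at B3LYP-D3(BJ)/def2-SVP. On C1, the 3-nitrophenyl member has a charge of 0.02 e on C1 at the transition state of the 3-nitrophenyl member, and the benzyl member has a charge of 0.04 e on C1 at the transition state of the benzyl member. The other breaking bond is C5-S2, with the atoms C5, S2 and O9 beside it. The two members are about the same in the C5-S2 distance, the charge on C5, the charge on O9 and the charge on S2, all at the transition state. Along the path, the transition state is central in both members. The step ends in sulfur dioxide and the diene: the reaction energy in electronic energy between the separate, relaxed molecules of the two sides at ωB97M-V/def2-TZVP//B3LYP-D3(BJ)/def2-SVP in the gas phase for the benzyl member, 9.9 kcal/mol, is higher than that for the 3-nitrophenyl member, 5.5 kcal/mol. The barriers return at the end: the barrier in electronic energy above the reactant at its lowest located minimum at B3LYP-D3(BJ)/def2-SVP in the gas phase for the 3-nitrophenyl member, 17.2 kcal/mol, and that for the benzyl member, 17.9 kcal/mol, are about the same.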